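Let us begin with what the forecaster could see: the drawn structures, the bonds that change, the level, the medium and the questions asked. It could see no number of the calculation, neither an energy nor a distance. We put the same step on the board: `CCC[C:4]1=[CH:2][CH2:9][S:8](=O)(=O)[CH2:7][CH:3]=[C:6]1C>>CCC/[C:4]([CH:2]=[CH2:9])=[C:6](\C)[CH:3]=[CH2:7].O=[S:8]=O`.

As drawn, from left to right, this step is a cheletropic loss of sulfur dioxide from a 2,7-dihydrothiepine 1,1-dioxide to a hexa-1,3,5-triene whose middle double bond is cis along the chain. In the triene that forms, the chain runs cis through the middle double bond, so the two other groups on that bond, one of them a methyl group, stand cis to each other; whether the bond is labelled E or Z depends only on the priority ranks of its groups.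

Let us read the drawing slowly. The ring has seven atoms: S8, C9, C2, C4, C6, C3 and C7. S8 carries two oxygen atoms, C4 carries the propyl group and C6 carries the methyl group. As drawn, C2 and C4 share a double bond, and so do C3 and C6, while C9 and C7 are the two methylene carbons on sulfur. In this step, C9-S8 and C7-S8 break. C9-C2, C3-C7 and C4-C6 each rise to a double bond, and C2-C4 and C6-C3 each drop to a single bond. The sulfur leaves with its two oxygen atoms as sulfur dioxide.

What would somebody make of this with no numbers at hand? The forecaster pictured both carbon-sulfur bonds stretching in one concerted motion. The forecaster reasoned that the two sulfonyl oxygens would make sulfur a good leaving unit. The growing conjugation of the triene should help the carbon side as the bonds lengthen. The forecaster expected the flexible ring to take up the twist of the carbon chain at small cost. It thought the barrier should lie below that of the corresponding five-membered ring. The two breaking bonds should stretch nearly equally from a pseudo-symmetric ring. The forecaster expected the difference between propyl and methyl to make C9-S8 marginally the longer of the two. Sulfur dioxide should still be clearly attached at the saddle point, and that would place the transition state central on the path.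

We turn to the calculation, and we fix the convention for every energy on the board: the level is ωB97M-V/def2-TZVP//B3LYP-D3(BJ)/def2-SVP in the gas phase and the energies are given in electronic energy, unless something else is named; a barrier is counted from the minimum at the reactant end of the path. How high is the climb? With the saddle point and the minima on both sides kept as optimised at B3LYP-D3(BJ)/def2-SVP, the barrier in electronic energy above the minimum at the reactant end of the path in the gas phase comes to 22.3 kcal/mol at B3LYP-D3(BJ)/def2-SVP, 23.2 kcal/mol at B3LYP/6-31G(d), 24.7 kcal/mol at B3LYP-D3(BJ)/6-31G(d), 36.2 kcal/mol at PBE0-D3(BJ)/def2-TZVP and 39.3 kcal/mol at ωB97M-V/def2-TZVP. The blind forecast of 26.0 kcal/mol for the barrier in electronic energy above the minimum at the reactant end of the path at ωB97M-V/def2-TZVP//B3LYP-D3(BJ)/def2-SVP in the gas phase was 13.3 kcal/mol too low. The whole step carries a reaction energy of 25.0 kcal/mol in electronic energy between the minima at the two ends of the path at ωB97M-V/def2-TZVP//B3LYP-D3(BJ)/def2-SVP in the gas phase.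

Now the geometry. The reactant minimum on the board has a C9-S8 distance of 1.85 Å at the reactant end of the path and a C7-S8 distance of 1.85 Å. The optimised saddle point has a C9-S8 distance of 2.49 Å at the transition state. The forecast of 2.42 Å for C9-S8 was 0.07 Å too short, which counts as a hit. On the other side of the sulfur, the saddle point has a C7-S8 distance of 2.30 Å. The forecast of 2.38 Å for C7-S8 was 0.08 Å too long, which counts as a hit.

We turn to bond orders, and the definition goes on the board: by bond order is meant the Wiberg bond order in the IAO basis, by charge the IAO charge, at B3LYP-D3(BJ)/def2-SVP. The two breaking bonds show a C9-S8 bond order of 0.20 at the transition state and a C7-S8 bond order of 0.31. The carbon chain shows a C9-C2 bond order of 1.58, a C3-C7 bond order of 1.48 and a C4-C6 bond order of 1.45. The two double bonds of the drawn ring show a C2-C4 bond order of 1.28 and a C6-C3 bond order of 1.32.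

Now the charges, with the reactant beside the saddle point. S8 carries a charge of 1.90 e on S8 at the reactant end of the path and then a charge of 1.46 e on S8 at the transition state. C9 carries a charge of -0.44 e on C9 at the reactant end of the path and then a charge of -0.30 e on C9 at the transition state. C7 carries a charge of -0.44 e on C7 at the reactant end of the path and then a charge of -0.34 e on C7 at the transition state.

What remains is the look of the path. Along the path the bonds change in one stage. How far have the breaking bonds come? C9-S8 stands at 72% of its change in bond order at the transition state, and C7-S8 stands at 61% of its change in bond order. On average the two breaking bonds stand at 67% of their change in bond order. The blind forecast that the transition state would be central does not hold: the transition state is late.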